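A: Look at the groups around the reacting atoms in `C[C:1](C(=[OH+])/[CH:9]=[CH:3]/C)=[CH2:4]>>C[C+:1]1C(O)=[CH:9][C@H:3](C)[CH2:4]1`. C4 is a methylene end, double-bonded to C1, and C1 carries a methyl group. C3 carries a methyl group and a hydrogen, and C9 is its double-bonded neighbour. Both C1 and C9 sit on the carbon that bears the protonated oxygen, where the formal positive charge is drawn.

B: What changes on the right-hand side?

A: C4-C3 is the new bond. C4-C1 drops to a single bond, and C9-C3 drops to a single bond. The product as drawn holds a five-membered ring. The formal positive charge is now drawn on C1, and the oxygen is a hydroxyl group on a ring carbon double-bonded to C9.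

B: Does the step have a name?

A: The step drawn here, read from left to right, is a Nazarov cyclisation.

B: Then what stays open? How high is the barrier, from which starting point is it counted, how far does the number move from one level to another, and where does the step end up?

A: Start with the height. Barriers are counted from the reactant at its lowest located minimum; unless something else is named they are given in electronic energy, in the gas phase, at ωB97M-V/def2-TZVP//B3LYP-D3(BJ)/def2-SVP. The calculation finds a barrier in electronic energy above the reactant at its lowest located minimum at ωB97M-V/def2-TZVP//B3LYP-D3(BJ)/def2-SVP in the gas phase that comes to 17.2 kcal/mol.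

B: What other starting point is there on this path?

A: The path itself begins at a minimum of its own, and for that start the computed figure is a barrier in electronic energy above the minimum at the reactant end of the path at ωB97M-V/def2-TZVP//B3LYP-D3(BJ)/def2-SVP in the gas phase that comes to 15.7 kcal/mol.

B: And at other levels?

A: Keeping the structures of the saddle point and of the minima on both sides as B3LYP-D3(BJ)/def2-SVP gave them, the barrier in electronic energy above the reactant at its lowest located minimum in the gas phase is 18.2 kcal/mol at B3LYP-D3(BJ)/def2-SVP, 17.7 kcal/mol at M06-2X/6-31G(d), 15.2 kcal/mol at PBE0-D3(BJ)/def2-TZVP, 17.7 kcal/mol at ωB97X-D/def2-TZVP and 17.2 kcal/mol at ωB97M-V/def2-TZVP.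

B: Take each one against the level that made the geometries.

A: Set against B3LYP-D3(BJ)/def2-SVP, M06-2X/6-31G(d)//B3LYP-D3(BJ)/def2-SVP moves the barrier, counted from the reactant at its lowest located minimum, by 0.5 kcal/mol, which counts as about the same, both in electronic energy in the gas phase.

B: The next one?

A: Set against B3LYP-D3(BJ)/def2-SVP, PBE0-D3(BJ)/def2-TZVP//B3LYP-D3(BJ)/def2-SVP lowers the barrier, counted from the reactant at its lowest located minimum, by 3.0 kcal/mol, both in electronic energy in the gas phase.

B: And the remaining one?

A: Set against B3LYP-D3(BJ)/def2-SVP, ωB97X-D/def2-TZVP//B3LYP-D3(BJ)/def2-SVP moves the barrier, counted from the reactant at its lowest located minimum, by 0.5 kcal/mol, which counts as about the same, both in electronic energy in the gas phase.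

B: Where does the step lead?

A: The step has a reaction energy of -5.7 kcal/mol in electronic energy between the minima at the two ends of the path at B3LYP-D3(BJ)/def2-SVP in the gas phase. The ring closure shows a reaction energy of -7.6 kcal/mol in electronic energy between the minima at the two ends of the path at ωB97M-V/def2-TZVP//B3LYP-D3(BJ)/def2-SVP in the gas phase.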